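In `C[C:8]#[N+:3][CH2-:1].C[C:4]#[C:5]c1ccccc1F>>C[C:8]1=[N:3][CH2:1][C:5](c2ccccc2F)=[C:4]1C` two bonds have to be made, C8-C4 and C1-C5, and the drawing marks no bond as broken outright. C4-C5 and C8-N3 stay in place, each drawn as a triple bond on the left and as a double bond on the right. The step drawn here, read from left to right, is a 1,3-dipolar cycloaddition of a nitrile ylide to an alkyne. In the first partner, C8 carries a methyl group and is joined to N3, while C1 is the methylene end on N3. N3 bears the formal positive charge and C1 the formal negative one. In the second partner, C4 bears a methyl group and C5 the fluorophenyl group. The product holds a five-membered ring.

How high is the barrier on the way there? From which starting point is it counted, and what becomes of the number when the method changes? What happens once a solvent continuum surrounds the molecules?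

Unless something else is named, an energy here is an electronic energy at ωB97M-V/def2-TZVP on geometries from B3LYP-D3(BJ)/def2-SVP in the gas phase, and a barrier is counted from the separated molecules. For this step the calculation finds a barrier in electronic energy above the separated molecules at ωB97M-V/def2-TZVP//B3LYP-D3(BJ)/def2-SVP in the gas phase that comes to 8.9 kcal/mol. The separated molecules are one possible starting point. The two partners also form a complex, a minimum that serves as a starting point of its own. The same saddle point carries a barrier in electronic energy above the complex of the two partners at ωB97M-V/def2-TZVP//B3LYP-D3(BJ)/def2-SVP in the gas phase that comes to 12.5 kcal/mol.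

The level that supplied the geometries puts its own distance between these two zeros. Counted from the complex of the two partners the barrier in electronic energy at B3LYP-D3(BJ)/def2-SVP in the gas phase is 5.5 kcal/mol higher than counted from the separated molecules. The depth of the complex is no sharp number here: in a double-zeta basis close partners borrow each other's basis functions, and that lowers both the complex and the transition state by a few kcal/mol against the separated molecules.

What do other methods make of the same structures? Keeping the structures of the saddle point and of the minima on both sides as B3LYP-D3(BJ)/def2-SVP gave them, the barrier in electronic energy above the separated molecules in the gas phase is 5.5 kcal/mol at B3LYP-D3(BJ)/def2-SVP, 7.9 kcal/mol at M06-2X/6-311+G(d,p), 8.0 kcal/mol at ωB97X-D/def2-SVP and 8.9 kcal/mol at ωB97M-V/def2-TZVP. Two of the other methods can also be read as a shift from the method that made the geometries. Set against B3LYP-D3(BJ)/def2-SVP, M06-2X/6-311+G(d,p)//B3LYP-D3(BJ)/def2-SVP raises the barrier, counted from the separated molecules, by 2.4 kcal/mol, both in electronic energy in the gas phase. In the same way, set against B3LYP-D3(BJ)/def2-SVP, ωB97X-D/def2-SVP//B3LYP-D3(BJ)/def2-SVP raises the barrier, counted from the separated molecules, by 2.5 kcal/mol, both in electronic energy in the gas phase.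

Solvent comes last, with two continuum models for each of two solvents. Going from the gas phase to a conductor-like polarizable continuum model of acetonitrile at B3LYP-D3(BJ)/def2-SVP, in electronic energy, raises the barrier, counted from the separated molecules, by 1.5 kcal/mol, and going from the gas phase to the SMD (solvation model based on density) continuum model of acetonitrile at B3LYP-D3(BJ)/def2-SVP, in electronic energy, raises the barrier, counted from the separated molecules, by 2.0 kcal/mol. For the other solvent, going from the gas phase to a conductor-like polarizable continuum model of toluene at B3LYP-D3(BJ)/def2-SVP, in electronic energy, moves the barrier, counted from the separated molecules, by 0.9 kcal/mol, which counts as about the same, and going from the gas phase to the SMD (solvation model based on density) continuum model of toluene at B3LYP-D3(BJ)/def2-SVP, in electronic energy, raises the barrier, counted from the separated molecules, by 1.8 kcal/mol.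

The path ends at the five-membered ring. The step has a -85.8 kcal/mol reaction energy in electronic energy between the minima at the two ends of the path at B3LYP-D3(BJ)/def2-SVP in the gas phase. The calculation also reaches a -91.7 kcal/mol reaction energy in electronic energy between the minima at the two ends of the path at ωB97M-V/def2-TZVP//B3LYP-D3(BJ)/def2-SVP in the gas phase.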